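Let us start with what the board shows before anyone computes anything. Here is the first reaction, `COC(=O)[N-:5][N+:6](C)=[CH2:8].C/[CH:7]=[CH:1]\CC#N>>COC(=O)[N:5]1[N:6](C)[CH2:8][C@@H:1](CC#N)[C@H:7]1C`, and here is the other one of the pair, `COC(=O)[N-:5][N+:6](C)=[CH2:8].C/[CH:7]=[CH:1]\OC(F)(F)F>>COC(=O)[N:5]1[N:6](C)[CH2:8][C@H:1](OC(F)(F)F)[C@@H:7]1C`. The dipole is the same in each, `[CH2:8]=[N+:6](C)[N-:5]C(=O)OC`. N5 bears the ester group and a negative formal charge, N6 bears a methyl group and a positive formal charge, and C8 is a methylene end joined to N6 by a double bond. On the alkene, C7 bears a methyl group in each case. The one change stands on C1. In `C/[CH:7]=[CH:1]\CC#N`, C1 carries a methylene group with the cyano group on it, one carbon away from C1. In `C/[CH:7]=[CH:1]\OC(F)(F)F`, C1 carries the oxygen of the trifluoromethoxy group directly. C1 is an atom that gains a bond: C8-C1 forms at that carbon and N5-C7 forms at its neighbour, while C8-N6 and C1-C7 each drop to a single bond.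

What might we say from the drawing alone? From the structures one would expect N5 to be the nucleophilic end of the dipole and C8 the electrophilic end. The forecaster reasoned that the cyano group would pull electrons only through the bonds and would leave the two alkene carbons fairly even. The forecaster argued that the oxygen on C1 would act as a weakened pi donor. That donation should make C7 the more nucleophilic alkene carbon and C1 the more electrophilic one. The bonds to be made would then join electrophilic C8 to C1 and nucleophilic N5 to C7, a mismatched pairing that should raise the barrier. The forecaster expected the cyanomethyl member to have the lower barrier and guessed a figure for the gap.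

Unless something else is named, an energy here is an electronic energy at ωB97M-V/def2-TZVP on geometries from B3LYP-D3(BJ)/def2-SVP in the gas phase and a barrier is counted from the separated molecules. On the order of the two members, the blind forecast that the cyanomethyl member would have the lower barrier holds: the barrier in electronic energy above the separated molecules at ωB97M-V/def2-TZVP//B3LYP-D3(BJ)/def2-SVP in the gas phase for the trifluoromethoxy member, 6.6 kcal/mol, is higher than that for the cyanomethyl member, 3.8 kcal/mol. The blind forecast of 2.0 kcal/mol for the gap by which the cyanomethyl member would lie below the other, both barriers taken in electronic energy above the separated molecules at ωB97M-V/def2-TZVP//B3LYP-D3(BJ)/def2-SVP in the gas phase, came out 0.8 kcal/mol too small, which counts as a hit. Stated as one difference between the members, the barrier in electronic energy above the separated molecules at ωB97M-V/def2-TZVP//B3LYP-D3(BJ)/def2-SVP in the gas phase of the trifluoromethoxy member lies 2.8 kcal/mol above that of the cyanomethyl member.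

Now we turn to the transition states, each of them exo in the calculation. Bond orders are Wiberg bond orders in the IAO basis and charges are IAO charges, at B3LYP-D3(BJ)/def2-SVP. The transition state is early in both members. Our change sits on C1, and we ask about C8-C1 at that carbon, then N5-C7 at its neighbour, then the charges on the atoms they join. On those questions, the two members are about the same in the share of its change in bond order that C8-C1 has made, the share of its change in bond order that N5-C7 has made, the charge on C8, the charge on N5 and the charge on C7, all at the transition state. That leaves C1 itself, and there the charge on C1 at the transition state of the trifluoromethoxy member, -0.03 e, is more positive than that at the transition state of the cyanomethyl member, -0.19 e.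

Where does the step end? The reaction energy in electronic energy between the separate, relaxed molecules of the two sides at ωB97M-V/def2-TZVP//B3LYP-D3(BJ)/def2-SVP in the gas phase for the cyanomethyl member, -53.1 kcal/mol, and that for the trifluoromethoxy member, -52.2 kcal/mol, are about the same. We close with a second pair of barriers: the barrier in electronic energy above the separated molecules at B3LYP-D3(BJ)/def2-SVP in the gas phase for the cyanomethyl member, -1.9 kcal/mol, is lower than that for the trifluoromethoxy member, 1.0 kcal/mol.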